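The oxazol-2-yl member: `C[C:9](=[O:3])[C:5](c1ncco1)=[C:2]=[O:8].C1C[C:10](=[O:7])C1>>C[C:9]1=[C:5](c2ncco2)[C:2](=[O:8])[O:7][C:10]2(CCC2)[O:3]1`. The acetoxymethyl member: `CC(=O)OC[C:5](=[C:2]=[O:8])[C:9](C)=[O:3].C1C[C:10](=[O:7])C1>>CC(=O)OC[C:5]1=[C:9](C)[O:3][C:10]2(CCC2)[O:7][C:2]1=[O:8]`. Taken from left to right as drawn, the one reaction is a [4+2] cycloaddition of an alpha-oxoketene with a carbonyl compound to a 1,3-dioxin-4-one and so is the other.

One swap separates the two drawings: the group on C5 is an oxazol-2-yl ring in the oxazol-2-yl member and an acetoxymethyl chain in the acetoxymethyl member. Left-hand side of each, for my notes: a ketene whose C5 also carries the acetyl carbon C9, plus cyclobutanone as the second molecule. Right-hand side of each: one molecule with a new six-membered ring, spiro-joined to the cyclobutane ring. Going round that ring: C9, C5, C2, O7, C10, O3. New on the right are two bonds: O3-C10 forms and C2-O7 forms. No link between two atoms is gone outright. O3-C9 drops to a single bond, C5-C2 drops to a single bond, C10-O7 drops to a single bond, and C9-C5 rises to a double bond. Now the swapped group: it stands directly on C5, an atom whose bonds change, on both sides. On the left, C5 is the ketene carbon between C2 and C9; on the right, it is the ring atom between C2 and C9. O3, O7 and C10 lie further off. In the oxazol-2-yl member, a ring carbon of the oxazole is what is bonded to C5. In the acetoxymethyl member, that atom is a methylene carbon, with the acetate oxygen on it.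

The reaction energies compared are electronic ones, from the single level B3LYP-D3(BJ)/def2-SVP; right-hand side less left-hand side, taken between the separate, relaxed molecules of the two sides: that is either member's reaction energy; which member has the lower, that is the more negative, reaction energy is said only for differences above 1.0 kcal/mol; in the solvent model no structure is relaxed again: reactants and products stand as optimised in the gas phase.

In the gas phase the oxazol-2-yl member shows a reaction energy of -30.8 kcal/mol, the acetoxymethyl member one of -30.7 kcal/mol: too close to call, the difference being 0.1 kcal/mol.

For the reaction energy in a conductor-like polarizable continuum model of acetonitrile the calculation returns -29.7 kcal/mol for the oxazol-2-yl member and -28.1 kcal/mol for the acetoxymethyl member; the difference comes to 1.6 kcal/mol, and the lower value belongs to the oxazol-2-yl member.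

The difference, the acetoxymethyl member's reaction energy less the oxazol-2-yl member's, is itself a reaction energy: that of a formal exchange, the acetoxymethyl member's reaction run forwards and the oxazol-2-yl member's run backwards.

As the medium changes, the oxazol-2-yl member's reaction energy shifts by +1.1 kcal/mol, the acetoxymethyl member's by +2.6 kcal/mol; that takes the difference from +0.1 kcal/mol to +1.6 kcal/mol: a change of 1.5 kcal/mol.

The count for this class covers 824 pairs built from 468 reactions: signs aside, the median is 1.7 kcal/mol for a reaction energy's shift and 0.5 kcal/mol for a difference's change, and 1.1 kcal/mol bounds the change in eight pairs out of ten; of 551 pairs with a lower member in the gas phase, that member is still the lower in the conductor-like model of acetonitrile in 502, the other one in 1, and the call is too close in 48; this pair was itself counted.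

In the case of one more pair from this class, no correction is applied: the difference in the gas phase is taken over in the conductor-like model of acetonitrile, and eight times out of ten that misses by 1.1 kcal/mol or less; of the 551 ranked pairs the ranking survives in 502; one reaction energy alone shifts by 1.7 kcal/mol in the median, at least double the 0.5 kcal/mol of a difference; the 1.1 kcal/mol reflects how the differences scatter, not how accurate the continuum model is.

Carried over unchanged, this pair's difference would be off by 1.5 kcal/mol, outside the 1.1 kcal/mol allowed; and a ranking is possible in the conductor-like model of acetonitrile (the oxazol-2-yl member lower) but not in the gas phase.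

How often such an estimate holds was counted on some computed cases of the class; for further cases it may hold less often.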